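`[Rh+2:2]<-1<-2<-3<-4([O:4]C(C(C)(C)C)=[O:3])(<-[n:1]5nc(-c6ccccn6)nc(c5-c5[cH:5]cccc5)NCc5ccccc5)<-[cH-]5[cH]1[cH]4[cH]2[cH]35>>[Rh+2:2]<-1<-2<-3<-4<-5([c:5]6ccccc6-c6c(NCc7ccccc7)nc(-c7ncccc7)n[n:1]56)(<-[cH-]5[cH]1[cH]2[cH]3[cH]45)<-[O:4]=C(C(C)(C)C)[OH:3]`

At the far end of the drawn structure a benzyl group leads through an amino nitrogen to a triazine ring, which also carries a pyridyl group and, on the carbon beside N1, a phenyl ring. Within that phenyl ring, C5 stands next to the link to the triazine and bears H5, and the walk ends at N1, which sits on Rh2. Arrows mark atoms through which ligands lend electrons to the metal, and neighbouring carbons with arrows are held side-on as one unit. In the starting complex Rh2 carries cyclopentadienyl and pivalate. At the start C5 touches Rh2, although the drawing gives no bond. The complex is a singly charged cation, taken without a counterion. The drawing shows a metalation of an aromatic carbon by rhodium, with the proton passed to a bound carboxylate. By the drawing, Rh2-C5 and H5-O3 form, and C5-H5 breaks. In the final form, N1 and C5 both sit on Rh2, in a ring that runs through the link between phenyl and triazine, and pivalic acid stays on the metal through O4. A neural network potential named OrbMol v2 provided both geometries and energies.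

The forecaster, given the drawing, the kind of step and a note on the starting form but no number, took the metal for a cationic rhodium centre with a bare cyclopentadienyl ring, which donated less and crowded less than a permethylated one and left the metal electrophilic enough to pull strongly on C5. It reasoned that N1 of the triazine held the metal, that the pendant phenyl twisted to lay C5 and H5 against it, and that the precoordination was already paid for, with the pivalate presumably held through O4 alone and O3 free to swing toward H5. The barrier, in its view, was then only the final proton shuttle through a ring of atoms, helped a little by the tert-butyl group making the oxygen slightly more basic. Against this it set some strain from bringing the biaryl-like link into a flat metallacycle and a small penalty from the benzylamino group, and it settled on a modest barrier. For the product it pictured a strong rhodium-aryl bond, with the acid held through its carbonyl oxygen O4, and it judged that the metal-carbon bond would repay the cost of trading a carboxylate for a neutral donor, leaving the step slightly downhill. At the saddle point it pictured Rh2-C5 almost fully formed and C5-H5 well stretched, with the proton roughly midway between C5 and O3.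

The calculation is best read first along the new metal-carbon bond. Rh2-C5 passes from 2.54 Å through 2.21 Å in the transition structure to 2.03 Å. For Rh2-C5 at the saddle the guess stood at 2.17 Å, 0.04 Å too short. The proton then travels from C5 to O3. In the first minimum C5-H5 is 1.09 Å, at the transition state 1.28 Å. The guess for C5-H5 at the saddle point, 1.35 Å, proved 0.07 Å too long. H5-O3 is 1.39 Å at the transition state and 0.98 Å in the second minimum. The angle C5-H5-O3 measures 162° in the transition state. The remaining contacts on the metal complete the picture. At the saddle point Rh2-N1 stands at 2.06 Å; it is 2.06 Å in the first minimum and 2.04 Å in the second minimum. At the saddle point Rh2-O4 is 2.05 Å; it is 2.01 Å in the first minimum and 2.14 Å in the second minimum. At the saddle point the angle O4-Rh2-C5 comes to 101°. The angle N1-Rh2-C5 runs from 77° at the saddle to 79° in the second minimum.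

The energies come next. OrbMol v2 was fitted to ωB97M-V/def2-TZVPD, and a small network trained at this level on similar steps corrected the electronic energies. The electronic energies include no zero-point energy, while a hydrogen moves in this step. The measure is gas-phase electronic energy, from the starting form. The step passes over a 4.5 kcal/mol barrier. The path began from one initial conformer. The barrier starts from the form with a free carboxylate arm, not from the chelate. On the barrier the forecaster gave 8.0 kcal/mol, which is 3.5 kcal/mol too high. Counted from the start, the final form is 14.6 kcal/mol lower. For end minus start the guess was -3.0 kcal/mol, 11.6 kcal/mol too high.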